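Bonds to make and break in `[CH2:5]=[NH+:9][CH2-:6].COc1ccc([C:1]#[CH:2])cc1>>COc1ccc([C:1]2=[CH:2][CH2:5][NH:9][CH2:6]2)cc1`: C5-C2 and C6-C1 form, and no bond breaks outright.

The step drawn here, read from left to right, is a 1,3-dipolar cycloaddition of an azomethine ylide to an alkyne.

The azomethine ylide on the left is a chain of three heavy atoms, C5, N9 and C6. C5 is a methylene end double-bonded to N9, N9 carries one hydrogen and the formal positive charge, and C6 is a methylene end with the formal negative charge. The alkyne partner is an aryl acetylene: C1 and C2 share the triple bond, C2 carries one hydrogen, and C1 carries a benzene ring with a methoxy group in the para position. The hydrogen-bearing alkyne carbon ends up on the ylide end that held the double bond, and the aryl-bearing one on the negatively charged end. The product is a neutral five-membered ring with one nitrogen in it. C5-N9 drops to a single bond. C2-C1 is a triple bond on the left and a double bond on the right, now the one double bond of the ring, with the aryl group on C1. C5 and C6 are the two methylene groups flanking N9, and the formal charges of the ylide are gone.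

Each reaction energy is taken between the separate, relaxed molecules of the two sides; the two levels differ in how the energy is computed, not in the structures: the geometries are those of B3LYP-D3(BJ)/def2-SVP; electronic energies in the gas phase are used throughout. From B3LYP-D3(BJ)/def2-SVP to ωB97M-V/def2-TZVP this step's reaction energy goes from -82.8 kcal/mol to -87.0 kcal/mol; the shift is -4.2 kcal/mol. In this class, with 482 steps counted, the shift has a median of -3.8 kcal/mol, eight of ten from -5.5 kcal/mol to -1.4 kcal/mol; this step, one of those counted, lies inside that span. On a further step of the class, the reaction energy at ωB97M-V/def2-TZVP is estimated as the one at B3LYP-D3(BJ)/def2-SVP less 3.8 kcal/mol, allowing 2.4 kcal/mol, that span's farthest reach from its median; such a margin covers the move from one level to the other and says nothing of the error left at the second. This step by the rule: -82.8 kcal/mol less 3.8 kcal/mol comes to -86.6 kcal/mol; at ωB97M-V/def2-TZVP the calculation gives -87.0 kcal/mol, a gap of 0.4 kcal/mol, inside the margin.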